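How high is the climb for this reaction, and which bond goes first?

Let us read the drawing before any number: `C[C:5]1=[C:1](C#N)[C@H:8]2[CH2:10][CH2:6][C@@H:3]1[C:11](C#N)=[CH:7]2>>C[c:5]1[cH:3][c:11](C#N)[cH:7][cH:8][c:1]1C#N.[CH2:6]=[CH2:10]`. C5 carries a methyl group and C1 carries a cyano group, and these two atoms are joined by a double bond. C11 carries the second cyano group and is double-bonded to C7, which bears a hydrogen. C3 and C8 are the bridgeheads: C3 is bonded to C5 and C11, and C8 is bonded to C1 and C7. The saturated bridge C6-C10 links them through C3-C6 and C8-C10, and those two bonds break. C1, C3, C5, C7, C8 and C11 stay behind as the arene ring. The step drawn here, read from left to right, is a retro-Diels-Alder loss of an alkene from a bicyclooctadiene to an arene.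

Before any calculation, here is what a forecaster made of these structures. The forecaster pictured one stage through a single transition state. The forecaster thought that character developing at C8 could spread onto the methyl-bearing C5 and the cyano-bearing C11. The forecaster reasoned that character at C3 could spread onto C1 and C7. The forecaster judged the C8 side the better stabilised, so C8-C10 should lengthen ahead of C3-C6. The forecaster argued that the barrier should come from two strong single bonds stretching before the ring's gain arrives. The forecaster judged that the transition state would be central.

Now to the numbers, one convention at a time: unless something else is named, barriers are counted from the minimum at the reactant end of the path and given in electronic energy, in the gas phase, at B3LYP-D3(BJ)/def2-SVP. Also, bond orders are Wiberg bond orders in the IAO basis.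

Take C8-C10 and C3-C6 as the two bonds to watch. 1% into the stretch of the path in which the bonds change, the electronic energy at B3LYP-D3(BJ)/def2-SVP in the gas phase stands at 6.3 kcal/mol above the minimum at the reactant end of the path; C8-C10 is 1.69 Å long (bond order 0.90), C3-C6 is 1.67 Å long (0.90).

Where does the transition state lie? The transition state is reached at 46% of the stretch of the path in which the bonds change. Look again at C8-C10 and C3-C6 there. 46% into the stretch of the path in which the bonds change, the electronic energy at B3LYP-D3(BJ)/def2-SVP in the gas phase stands at 31.7 kcal/mol above the minimum at the reactant end of the path; C8-C10 is 2.13 Å long (bond order 0.45), C3-C6 is 2.12 Å long (0.46). On position, the blind forecast that the transition state would be central holds: judged by how far the bond changes have come at the transition state, 53% on average (under 40% early, over 60% late), the transition state is central; the per cent of the stretch says where it lies on the way, which is another measure.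

Do the two bonds change one after the other? The blind forecast that C8-C10 would change before C3-C6 along the path does not hold: along the path C8-C10 and C3-C6 change together. C8-C10 is half changed at 44% of the stretch of the path in which the bonds change, and C3-C6 is half changed at 45% of that stretch. The blind forecast that the path would run in one stage holds: the path runs in one stage.

For the height of the climb, the computed path comes with a barrier of 37.7 kcal/mol at ωB97M-V/def2-TZVP//B3LYP-D3(BJ)/def2-SVP in the gas phase, in electronic energy, above the minimum at the reactant end of the path. Its own summit stands at a barrier of 31.7 kcal/mol at B3LYP-D3(BJ)/def2-SVP in the gas phase, in electronic energy, above the minimum at the reactant end of the path. The blind forecast of 41.0 kcal/mol for the barrier in electronic energy above the minimum at the reactant end of the path at B3LYP-D3(BJ)/def2-SVP in the gas phase was 9.3 kcal/mol too high.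

The point at 46% of the stretch of the path in which the bonds change is not the path's end: its energy stands 30.4 kcal/mol above the minimum at the product end of the path. The calculation gives a reaction energy of 1.3 kcal/mol at B3LYP-D3(BJ)/def2-SVP in the gas phase, in electronic energy, between the minima at the two ends of the path.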